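In `c1cc([C:2]2=[CH:7][C@@H:3]3CC[C@H:1]2[C:4]3=[O:9])ccn1>>[O+:9]#[C-:4].c1cc([C:2]2=[CH:1]CC[CH:3]=[CH:7]2)ccn1`, C3-C4 and C1-C4 are the bonds that break, and no bond is made between atoms that start apart. Both end at C4, the carbonyl carbon, which departs with O9 as carbon monoxide. The reactant is a ketone built on a six-membered carbon ring. In that ring, C1 is bonded to C2, C2 to C7 by the ring's double bond, and C7 to C3, while two methylene carbons link C3 back to C1. C4 lies outside this ring and is joined to both C1 and C3, which each carry one hydrogen. C7 carries a hydrogen as well. C2 carries a pyridine ring, attached through the carbon opposite the pyridine nitrogen. The carbonyl carbon is two bonds from C2 by way of C1, and two bonds from C7 by way of C3. With C4 gone, C1 and C3 each bear a new double bond: C2-C1 rises to a double bond, C3-C7 rises to a double bond, and C7-C2 drops to a single bond. C4-O9 rises to a triple bond. The ring of the product is a diene with the pyridine ring on C2.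

Of this reaction's class 53 reactions are computed by us and summarised on a card (the numbers of one class's reactions, counted together); each is, as drawn, a cheletropic loss of carbon monoxide from a cyclic ketone to a diene; they all start from a norborn-2-en-7-one with hydrogen or a methoxy, methoxycarbonyl, methyl, phenyl or trifluoromethyl group on a double-bond carbon of the ring; each holds 14 to 20 non-hydrogen atoms in all. From member to member of the card the group on the other double-bond carbon changes. Electronic energies throughout, at ωB97M-V/def2-TZVP//B3LYP-D3(BJ)/def2-SVP in the gas phase; barriers are measured from the minimum at the reactant end of the path. The barriers on the card centre on a median of 37.9 kcal/mol and, for eight of ten, stay between 36.0 kcal/mol and 39.9 kcal/mol. As an estimate for a member left out, the median of the others has a mean absolute error of 1.2 kcal/mol; for 81% of the members it lies within two kcal/mol. Left out in its turn, this reaction is given 37.9 kcal/mol. The barrier that the calculation finds for this reaction is 37.8 kcal/mol. This reaction's barrier falls inside the span of eight of ten of the card's barriers. 0.1 kcal/mol too high: so the estimate came out, a miss smaller than the card's mean error of 1.2 kcal/mol. For the two breaking bonds the card keeps two counts: one of the shorter and one of the longer in each reaction; at the saddle point, for the shorter breaking bond (C1-C4 here) eight of ten of the card's reactions have 2.03 Å to 2.10 Å, the card estimates 2.07 Å, and the calculation gives 2.06 Å; for the longer breaking bond (C3-C4 here) eight of ten of the card's reactions have 2.11 Å to 2.23 Å, the card estimates 2.14 Å, and the calculation gives 2.16 Å.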